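The bonds to be made and broken can be read from the reaction as drawn: `COC(OC)[C:5]([CH:2]=[CH2:1])=[N+:4]=[N-:7]>>COC(OC)[C:5]1=[CH:2][CH2:1][N:7]=[N:4]1`. The step drawn here, read from left to right, is a 1,5-electrocyclisation of a vinyldiazo compound to a 3H-pyrazole.

C1-N7 is the one new bond, joining two atoms that are apart in the reactant. Nothing leaves the skeleton: reactant and product have the same atoms and the same formula. The other drawn changes are changes of bond order. C1-C2 and C5-N4 drop to single bonds, and C2-C5 rises to a double bond. N4-N7 is drawn as a double bond on both sides of the arrow.

The reactant is an open chain of five reacting atoms, in the order C1, C2, C5, N4, N7. At one end sits C1, a terminal methylene carbon with two hydrogens, doubly bonded to C2, which bears one hydrogen. C2 is joined to C5, the diazo carbon, which bears no hydrogen and carries the dimethoxymethyl group: one carbon with one hydrogen and two methoxy groups. From C5 the diazo unit runs on through N4, with the formal positive charge, to the terminal N7, with the formal negative charge. So the two ends of the chain, C1 and N7, are the atoms that have to meet. None of the bonds within the dimethoxymethyl group changes, and the group remains on C5.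

The product is a neutral ring of five atoms, closed by the new bond between C1 and N7, with C1 now a ring methylene carbon and both formal charges gone.

The geometries come from B3LYP-D3(BJ)/def2-SVP; the barriers, electronic energies in the gas phase, count from the reactant at its lowest located minimum. 24.9 kcal/mol at B3LYP-D3(BJ)/def2-SVP, 24.8 kcal/mol at ωB97M-V/def2-TZVP: this step's barrier moves by -0.1 kcal/mol between the two. That move has a median of +0.5 kcal/mol in its class (54 steps computed alike) and runs from -0.5 kcal/mol to +1.0 kcal/mol in eight of ten: this step lies inside that span. A small median move, +0.5 kcal/mol: on a next step of this class computed alike allow for 1.0 kcal/mol around the barrier at B3LYP-D3(BJ)/def2-SVP with the median added: so near the sum came to the barrier at ωB97M-V/def2-TZVP in eight of ten or more of these steps. For this step too the sum came within the allowance: 25.4 kcal/mol, 0.6 kcal/mol from its barrier at ωB97M-V/def2-TZVP.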